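`C[C:5]#[N+:7][O-:3].C[C:4]1=[CH:2]CCC1=O>>C[C:5]1=[N:7][O:3][C@@H:2]2CCC(=O)[C@:4]12C`

`C[C:5]#[N+:7][O-:3].O=C1CC[CH:2]=[C:4]1Br>>C[C:5]1=[N:7][O:3][C@@H:2]2CCC(=O)[C@:4]12Br`

The two reactions drawn here belong to one class: read from left to right, each is a 1,3-dipolar cycloaddition of a nitrile oxide to an alkene.

The single change between the two structures is the group on C4: the methyl member has a methyl group there, the bromo member a bromine atom. Everything else in the drawings is identical. In both, one partner is acetonitrile oxide, a chain of C5, N7 and O3 with a methyl group on C5, a positive charge on N7 and a negative charge on O3. The other partner is a five-membered ring ketone whose ring double bond runs between C4 and C2; C4 stands next to the carbonyl carbon, and C2 carries one hydrogen. Two bonds form in each reaction: C5-C4 and O3-C2. The C5-N7 triple bond becomes a double bond, C4-C2 drops to a single bond, and no bond breaks as drawn. The changed group sits directly on a reacting atom, C4, one end of the new bond C5-C4. Each product has a new five-membered ring of C5, N7, O3, C2 and C4, an isoxazoline, fused to the cyclopentanone ring through C2 and C4. There, C4 carries no hydrogen: its four bonds go to the changed group, C5, C2 and the carbonyl carbon.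

The kind of energy and the level stay the same throughout: electronic energy, at B3LYP-D3(BJ)/def2-SVP; the geometries come from the gas phase for both media; which barrier is the lower is said only for gaps over 1.0 kcal/mol; the zero of both barriers is the separated molecules.

The methyl member comes to a barrier of 7.4 kcal/mol in the gas phase, the bromo member to one of 5.9 kcal/mol; the bromo member's is the lower by 1.5 kcal/mol.

The methyl member's barrier stands at 9.1 kcal/mol and the bromo member's at 7.9 kcal/mol in a conductor-like polarizable continuum model of toluene; between the two lies a gap of 1.2 kcal/mol, the bromo member being the lower.

The barriers move by +1.7 kcal/mol for the methyl member and by +2.0 kcal/mol for the bromo member between the gas phase and the conductor-like model of toluene; the gap, the bromo member's barrier less the methyl member's, goes from -1.5 kcal/mol to -1.2 kcal/mol: a move of 0.3 kcal/mol.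

Across 781 counted pairs of 884 reactions in this class, the median size of a barrier's move is 0.9 kcal/mol, that of a gap's move 0.2 kcal/mol; 0.4 kcal/mol or less is the move of eight gaps in ten; of the 445 pairs whose gap is called in the gas phase, the order in the conductor-like model of toluene is the same in 420, the reverse in none and too close to call in 25; this pair is one of those counted.

If a further pair of this class is in question, the gap in the gas phase stands for the gap in the conductor-like model of toluene, give or take 0.4 kcal/mol in eight cases of ten; the barriers themselves move at least twice as far: 0.9 kcal/mol in the median against 0.2 kcal/mol; the 0.4 kcal/mol comes from the spread of the gaps' moves and says nothing of the error of the continuum model.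

This pair's own move of the gap, 0.3 kcal/mol, lies within the 0.4 kcal/mol that covers eight cases of ten; and the order stands: the lower barrier is the bromo member's in the gas phase and in the conductor-like model of toluene.

How often such an estimate holds was counted on some computed cases of the class; for further cases it may hold less often.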